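`CC(C)(C)[C:3]([SiH:7](C)C)=[O:4]`

Si7-O4 and Si7-C3 are the two bonds at stake in `CC(C)(C)[C:3]([SiH:7](C)C)=[O:4]>>CC(C)(C)[C:3][O:4][SiH:7](C)C`. Si7-O4 forms and Si7-C3 breaks, while C3-O4 drops to a single bond. On the right, C3 carries two bonds, one to O4 and one to the tert-butyl group, and the silicon sits on O4 with its two methyl groups and its hydrogen. The step drawn here, read from left to right, is a 1,2-shift of silicon from carbon to oxygen in an acylsilane.

A synthetic chemist reading this step wants one figure for the barrier. How high is the climb to the saddle point? Which kind of energy stands behind the figure, and from which starting point is it counted? Unless something else is named, an energy here is an electronic energy at ωB97M-V/def2-TZVP on geometries from B3LYP-D3(BJ)/def2-SVP in the gas phase and a barrier is counted from the reactant at its lowest located minimum. On that footing, the step has a barrier of 29.6 kcal/mol at ωB97M-V/def2-TZVP//B3LYP-D3(BJ)/def2-SVP in the gas phase, in electronic energy, above the reactant at its lowest located minimum.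

Now go through the kinds of energy for the same saddle point, one at a time. With zero-point energy included, the step shows a barrier of 28.6 kcal/mol at ωB97M-V/def2-TZVP//B3LYP-D3(BJ)/def2-SVP in the gas phase, in electronic energy with zero-point energy, above the reactant at its lowest located minimum. Enthalpy comes next, with a barrier of 28.3 kcal/mol at ωB97M-V/def2-TZVP//B3LYP-D3(BJ)/def2-SVP in the gas phase, in enthalpy, above the reactant at its lowest located minimum. At B3LYP-D3(BJ)/def2-SVP in the gas phase, enthalpy in place of electronic energy lowers the barrier, counted from the reactant at its lowest located minimum, by 1.3 kcal/mol. Free energy is the next kind, and the step has a barrier of 28.9 kcal/mol at ωB97M-V/def2-TZVP//B3LYP-D3(BJ)/def2-SVP in the gas phase, in free energy (harmonic, 1 atm), above the reactant at its lowest located minimum. At B3LYP-D3(BJ)/def2-SVP in the gas phase, free energy (harmonic, 1 atm) in place of electronic energy moves the barrier, counted from the reactant at its lowest located minimum, by 0.7 kcal/mol: the two values count as about the same.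

The soft vibrations get a separate treatment after Grimme: each vibration receives an entropy between that of a harmonic oscillator and that of a free rotor, closer to the rotor the softer the vibration, while zero-point energy and enthalpy stay harmonic. Treated this way, the step has a barrier of 28.8 kcal/mol at ωB97M-V/def2-TZVP//B3LYP-D3(BJ)/def2-SVP in the gas phase, in free energy (low modes after Grimme, 1 atm), above the reactant at its lowest located minimum.

The standard state is the last switch. The harmonic count then comes to a barrier of 28.9 kcal/mol at ωB97M-V/def2-TZVP//B3LYP-D3(BJ)/def2-SVP in the gas phase, in free energy (harmonic, 1 M), above the reactant at its lowest located minimum. The count with the soft vibrations treated after Grimme comes to a barrier of 28.8 kcal/mol at ωB97M-V/def2-TZVP//B3LYP-D3(BJ)/def2-SVP in the gas phase, in free energy (low modes after Grimme, 1 M), above the reactant at its lowest located minimum.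

What about the starting point? The reactant's lowest minimum has served so far, and the path has a starting point of its own, the minimum at its reactant end. The step has a barrier of 28.4 kcal/mol at ωB97M-V/def2-TZVP//B3LYP-D3(BJ)/def2-SVP in the gas phase, in electronic energy, above the minimum at the reactant end of the path.

Where does the step lead? The step has a 24.9 kcal/mol reaction energy at ωB97M-V/def2-TZVP//B3LYP-D3(BJ)/def2-SVP in the gas phase, in electronic energy, between the minima at the two ends of the path. The path shows a 31.3 kcal/mol reaction energy at B3LYP-D3(BJ)/def2-SVP in the gas phase, in electronic energy, between the minima at the two ends of the path.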